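`C1C[C:7](=[O+:9][O-:3])C1.N#CCC[NH2:4]`

C7-N4 has to form, O3-H4 has to form, and N4-H4 has to break in `C1C[C:7](=[O+:9][O-:3])C1.N#CCC[NH2:4]>>N#CCC[NH:4][C:7]1([O:9][OH:3])CCC1`. As drawn, from left to right, this step is an addition of an N-H bond across a carbonyl oxide. Partner A is `[O-:3][O+:9]=[C:7]1CCC1`, which bears O3, C7 and O9, and partner B is `N#CCC[NH2:4]`, which bears N4 and H4.

I read the structures next. C7 sits in a four-membered ring and is double-bonded to O9. O9 carries a formal positive charge, and O3, bonded to O9, carries a formal negative charge. N4 carries H4, a second hydrogen and a chain of two methylene groups that ends in the cyano group. On the product side C7-O9 drops to a single bond. C7 then bears N4, O9 and its two ring carbons, and the former H4 sits on O3.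

Three questions stand open. Does N4 reach C7 while H4 still sits on N4? Does H4 travel in a stage of its own? Which partner gives electrons?

I go to the transition state now. The optimised structure has lengths of 2.15 Å for C7-N4 and 1.86 Å for O3-H4 and 1.04 Å for N4-H4 at the transition state. I need the progress of each bond. The bond orders are of Wiberg's kind, in the IAO basis and the charges are IAO charges, at B3LYP-D3(BJ)/def2-SVP. The bond orders are C7-N4 with a bond order of 0.28 at the transition state, O3-H4 with a bond order of 0.10 and N4-H4 with a bond order of 0.81. C7-N4 has made 27% of its change in bond order, and N4-H4 has made 7% of its change in bond order. Along the path N4-H4 lags behind C7-N4.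

I place this point on the path. The three forming and breaking bonds have made 14% of their change in bond order on average at the transition state. This is an early transition state.

Is the motion one event? Along the path the bonds change in one stage, and along the path O3-H4 and N4-H4 change together. I look at the mode itself. The saddle point has a single imaginary frequency of 216i cm-1. C7-N4 makes up 72% of the stretching of the three forming and breaking bonds in the imaginary mode, and O3-H4 makes up 27% of the stretching of the three forming and breaking bonds in the imaginary mode.

Now the electrons. I start with the orbitals. The gap from the HOMO of partner B to the LUMO of partner A at B3LYP-D3(BJ)/def2-SVP, 5.0 eV, is smaller than the gap from the HOMO of partner A to the LUMO of partner B at B3LYP-D3(BJ)/def2-SVP, 6.4 eV. For N4 I place a charge of -0.58 e on N4 at the reactant end of the path beside a charge of -0.47 e on N4 at the transition state. For O3 the pair is a charge of -0.49 e on O3 at the reactant end of the path and a charge of -0.54 e on O3 at the transition state.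

How high is the barrier? The level is ωB97M-V/def2-TZVP//B3LYP-D3(BJ)/def2-SVP in the gas phase, the energies are given in electronic energy and a barrier is counted from the complex of the two partners, unless something else is named. The calculation gives a barrier of 3.5 kcal/mol in electronic energy above the complex of the two partners at ωB97M-V/def2-TZVP//B3LYP-D3(BJ)/def2-SVP in the gas phase. Where does the step end? It closes with a reaction energy that comes to -37.7 kcal/mol in electronic energy between the minima at the two ends of the path at ωB97M-V/def2-TZVP//B3LYP-D3(BJ)/def2-SVP in the gas phase.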